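In `C[c:2]1[n:3][n:5][cH:6][n:11][n:10]1.CCO[C:7]#[CH:9]>>CCO[C:7]1=[CH:9][C@H:6]2[N:5]=[N:3][C@:2]1(C)[N:10]=[N:11]2`, a methyl group sits on C2 and a hydrogen on C6 of the azine, while an ethoxy group sits on C7 and a hydrogen on C9 of the alkyne. As drawn, from left to right, this step is a Diels-Alder reaction of an azine with an alkyne. The azine is a tetrazine, a six-membered ring of C2, N3, N5, C6, N11 and N10, in which four nitrogen atoms form two adjacent pairs and the two carbon atoms lie opposite each other. The alkyne is ethoxyacetylene, with a triple bond between C7 and C9. The product side holds one bicyclic molecule: C2 and C6 are its bridgeheads, and three bridges of two atoms each link them, namely N3-N5, N10-N11 and C7-C9. Two bonds form: C2-C7 joins the methyl-bearing ring carbon to the ethoxy-bearing alkyne carbon, and C6-C9 joins the other ring carbon to the alkyne carbon that bears hydrogen. No bond is drawn as breaking. C7-C9 goes from a triple to a double bond. N3-N5 and N10-N11 each rise to a double bond, whereas C2-N3, C2-N10, N5-C6 and N11-C6 each drop to a single bond. The geometries come from B3LYP-D3(BJ)/def2-SVP and stay the same at both levels; all energies are electronic energies in the gas phase; by reaction energy is meant the difference between the separate, relaxed molecules of the two sides. This step's reaction energy reads -45.1 kcal/mol at M06-2X/def2-TZVP and -48.8 kcal/mol at ωB97M-V/def2-TZVP; the shift is -3.7 kcal/mol. For this class (182 counted steps), the same change of level shifts the reaction energy by -3.1 kcal/mol in the median, by -4.0 kcal/mol to -2.2 kcal/mol in eight of ten; among those counted, this step lies inside that span. Given a further step of the class, take 3.1 kcal/mol off the value at M06-2X/def2-TZVP, and the result estimates that step's reaction energy at ωB97M-V/def2-TZVP, with a margin of 0.9 kcal/mol (how far that span reaches from its median); such a margin covers the move from one level to the other and says nothing of the error left at the second. Applied to this step, the rule turns -45.1 kcal/mol into -48.2 kcal/mol (less 3.1 kcal/mol); the calculation at ωB97M-V/def2-TZVP has -48.8 kcal/mol, 0.6 kcal/mol away, inside the margin; without the median shift the two values lie 3.7 kcal/mol apart.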